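Which bonds have to be made and which broken in `C[C:7](C)([S@@+:5]([CH2-:9])[c:3]1ccccc1Cl)[CH3:6]>>Clc1cccc[c:3]1[S:5][CH3:9].C[C:7](C)=[CH2:6]`? H6-C9 forms, while H6-C6 and C7-S5 break.

The step drawn here, read from left to right, is an alpha',beta elimination of a free sulfonium ylide over five centres, the ylide carbon taking the beta hydrogen, giving an alkene and a sulfide.

What is the molecule on the left? It is the sulfonium ylide `[CH2-:9][S@@+:5]([c:3]1ccccc1Cl)[C:7](C)(C)[CH3:6]`. S5 carries the formal positive charge and C9, a methylene carbon, carries the formal negative charge. S5 is drawn as a stereocentre. The aryl group on S5 is an ortho-chlorophenyl group, bound through C3, with the chlorine on the ring carbon next to C3.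

Which atoms make up the five centres? They run as a chain from H6 through C6, C7 and S5 to C9, and the two ends of that chain, H6 and C9, are the atoms that join.

What sits at the carbons that lose a bond? C7 is the quaternary carbon of a tert-butyl group and bears two methyl groups besides C6. C6 is a methyl carbon of that same group, and it keeps two hydrogens once H6 has left it.

What stands on the right? There are two neutral molecules. The sulfide `[CH3:9][S:5][c:3]1ccccc1Cl` has C9 as a methyl carbon, with the former H6 as its third hydrogen. The alkene `[CH2:6]=[C:7](C)C` is isobutene, in which C6-C7 rises to a double bond and C6 is the methylene end.

Both reaction energies are differences between the separate, relaxed molecules of the two sides, product side less reactant side; in this class one molecule becomes two; the level is B3LYP-D3(BJ)/def2-SVP in the gas phase, for geometries and harmonic frequencies too; each species counts as an ideal gas at 1 atm, 298.15 K; what is called the entropy term is minus the temperature times the change of entropy: plus where entropy is lost, minus where it is gained. The correction of this step is -13.9 kcal/mol: its reaction energy is -32.7 kcal/mol in electronic energy and -46.6 kcal/mol in free energy. One molecule ends as two, so vibration has turned into free motion: the entropy term alone comes to -13.0 kcal/mol; the rest of the correction, -0.9 kcal/mol, is zero-point energy and thermal enthalpy. Taking every class together, over 8,900 computed steps in which one molecule becomes two, none larger than 27 non-hydrogen atoms, the corrections have their median at -15.2 kcal/mol; -17.1 kcal/mol to -13.4 kcal/mol holds four in five; so the rule by the count of molecules reads, for a step of no known class: its electronic reaction energy less 15.2 kcal/mol, with 1.9 kcal/mol as the margin. The margin is too narrow for some kinds of splitting, though, which take off about 18 kcal/mol. Narrowed to this class (62 counted steps) the median correction is -13.0 kcal/mol and four in five fall between -13.9 kcal/mol and -12.0 kcal/mol; the step told here stands at the lower end of that range. To estimate the reaction energy in free energy of a further step of this class, take 13.0 kcal/mol off its electronic reaction energy and allow a margin of 1.0 kcal/mol, that range's farthest reach from its median, which covers at least four in five of the counted steps; neither margin says how accurate a reaction energy is at this level: each measures the spread of the correction. On this step the rule by the count of molecules gives -47.9 kcal/mol against -46.6 kcal/mol computed: 1.3 kcal/mol apart, inside the count's margin of 1.9 kcal/mol. The class's rule on this step: -32.7 kcal/mol less 13.0 kcal/mol gives -45.7 kcal/mol, which lies 0.9 kcal/mol from the computed -46.6 kcal/mol, inside the class's margin of 1.0 kcal/mol; here the class's rule comes nearer.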